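The ring of atoms in which the bonds change has five members at the saddle point of `Clc1cccc([C:2]#[N+:8][O-:7])c1.C[C:9]#[CH:1]>>C[c:9]1[c:2](-c2cccc(Cl)c2)[n:8][o:7][cH:1]1`: C2, N8, O7, C1 and C9. As drawn, from left to right, this step is a 1,3-dipolar cycloaddition of a nitrile oxide to an alkyne. In the nitrile oxide, C2 carries the chlorophenyl ring and is bonded to N8, which is bonded to O7; in the alkyne, C9 carries the methyl group and C1 the terminal hydrogen. Two bonds form, C2-C9 and O7-C1, and in the drawn product the methyl group stands on C9, the ring carbon next to the chlorophenyl-bearing C2.

The saddle point and the minima on both sides were optimised at B3LYP-D3(BJ)/def2-SVP; every other level in this account is a single point on those structures. How high is the barrier at the level of the optimisation, and what does the reaction energy come to? What do the single points give for each of these two quantities?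

Energies are given in electronic energy at B3LYP-D3(BJ)/def2-SVP in the gas phase and a barrier is counted from the separated molecules, unless something else is named. Under that convention the step has a 13.1 kcal/mol barrier above the separated molecules, in electronic energy at B3LYP-D3(BJ)/def2-SVP in the gas phase. It also carries a reaction energy that comes to -78.5 kcal/mol between the separate, relaxed molecules of the two sides, in electronic energy at B3LYP-D3(BJ)/def2-SVP in the gas phase.

The first single point to take up is B3LYP/def2-SVP, which keeps the basis set of the optimisation. What does the barrier come to there? The calculation returns a 19.7 kcal/mol barrier above the separated molecules, in electronic energy at B3LYP/def2-SVP//B3LYP-D3(BJ)/def2-SVP in the gas phase. For the two sides of the step it has a reaction energy that comes to -72.0 kcal/mol between the separate, relaxed molecules of the two sides, in electronic energy at B3LYP/def2-SVP//B3LYP-D3(BJ)/def2-SVP in the gas phase. From B3LYP-D3(BJ)/def2-SVP to B3LYP/def2-SVP//B3LYP-D3(BJ)/def2-SVP the barrier, counted from the separated molecules, rises by 6.6 kcal/mol; both barriers are in electronic energy in the gas phase.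

A different functional and a different basis set arrive with M06-2X/def2-TZVP. How high does the saddle point stand now? This single point yields a 20.3 kcal/mol barrier above the separated molecules, in electronic energy at M06-2X/def2-TZVP//B3LYP-D3(BJ)/def2-SVP in the gas phase. Its counterpart for the two sides is a reaction energy that comes to -77.2 kcal/mol between the separate, relaxed molecules of the two sides, in electronic energy at M06-2X/def2-TZVP//B3LYP-D3(BJ)/def2-SVP in the gas phase. From B3LYP-D3(BJ)/def2-SVP to M06-2X/def2-TZVP//B3LYP-D3(BJ)/def2-SVP the barrier, counted from the separated molecules, rises by 7.2 kcal/mol; both barriers are in electronic energy in the gas phase.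

Two levels now share one functional and differ in basis set. Take the first of these. Its single point supplies a 19.0 kcal/mol barrier above the separated molecules, in electronic energy at ωB97X-D/def2-TZVP//B3LYP-D3(BJ)/def2-SVP in the gas phase. Beside it stands a reaction energy that comes to -79.0 kcal/mol between the separate, relaxed molecules of the two sides, in electronic energy at ωB97X-D/def2-TZVP//B3LYP-D3(BJ)/def2-SVP in the gas phase. From B3LYP-D3(BJ)/def2-SVP to ωB97X-D/def2-TZVP//B3LYP-D3(BJ)/def2-SVP the barrier, counted from the separated molecules, rises by 5.9 kcal/mol; both barriers are in electronic energy in the gas phase. The other basis set comes next, and with it a 17.4 kcal/mol barrier above the separated molecules, in electronic energy at ωB97X-D/6-311+G(d,p)//B3LYP-D3(BJ)/def2-SVP in the gas phase. For the two sides there is a reaction energy that comes to -79.5 kcal/mol between the separate, relaxed molecules of the two sides, in electronic energy at ωB97X-D/6-311+G(d,p)//B3LYP-D3(BJ)/def2-SVP in the gas phase. From B3LYP-D3(BJ)/def2-SVP to ωB97X-D/6-311+G(d,p)//B3LYP-D3(BJ)/def2-SVP the barrier, counted from the separated molecules, rises by 4.3 kcal/mol; both barriers are in electronic energy in the gas phase.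

One level remains, ωB97M-V/def2-TZVP, which shares its basis set with M06-2X/def2-TZVP and ωB97X-D/def2-TZVP. What are its two numbers? The last single point brings a 16.8 kcal/mol barrier above the separated molecules, in electronic energy at ωB97M-V/def2-TZVP//B3LYP-D3(BJ)/def2-SVP in the gas phase. For the two sides it has a reaction energy that comes to -81.9 kcal/mol between the separate, relaxed molecules of the two sides, in electronic energy at ωB97M-V/def2-TZVP//B3LYP-D3(BJ)/def2-SVP in the gas phase. From B3LYP-D3(BJ)/def2-SVP to ωB97M-V/def2-TZVP//B3LYP-D3(BJ)/def2-SVP the barrier, counted from the separated molecules, rises by 3.7 kcal/mol; both barriers are in electronic energy in the gas phase.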